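What could the forecaster see? It saw the drawn structures, the bonds that change, the level and the medium, and it saw no number of the calculation. The step as drawn is `C[C:9]1(C)[N:4]=[N:8][C:3](CC(F)(F)F)(CC(F)(F)F)[S:2]1>>C[C:9](C)=[S+:2][C-:3](CC(F)(F)F)CC(F)(F)F.[N:4]#[N:8]`.

The step drawn here, read from left to right, is a loss of dinitrogen from a 2,5-dihydro-1,3,4-thiadiazole to a reactive thiocarbonyl ylide, which goes on to a thiirane in the Barton-Kellogg olefination.

The reactant is a five-membered ring. C9 bears two methyl groups, C3 bears two trifluoroethyl groups, and S2 links C9 to C3. On the other side of the ring, N4 sits on C9, N8 sits on C3, and the two nitrogen atoms share a double bond. C9-N4 and N8-C3 break, and the nitrogen atoms leave as dinitrogen, drawn with a triple bond. What remains is drawn with C9 doubly bonded to a positive S2 and with a negative charge on C3.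

What can be inferred from that drawing alone? The forecaster reasoned that the two methyl groups would stabilise positive character on C9, so C9-N4 should loosen readily and stretch beyond bonding range. It reasoned that the trifluoroethyl groups would stabilise negative charge on C3, so N8-C3 should stretch only moderately. The forecaster judged that the barrier would weigh the loss of two sigma bonds against the gain of the nitrogen triple bond and the conjugation of the ylide. It reasoned that the ylide would itself be high in energy and would not pull the transition state along the path. The forecaster concluded that the transition state should be central, with the dinitrogen and the charged centres of the ylide only partly developed.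

Each of those claims needs a number. How much does C9-N4 stretch? The path opens with C9-N4 at 1.48 Å at the reactant end of the path. Then comes C9-N4 at 1.95 Å at the transition state. The forecast of 2.25 Å for C9-N4 came out 0.30 Å too long.

And N8-C3? The calculation has N8-C3 at 1.49 Å at the reactant end of the path. Then comes N8-C3 at 2.10 Å at the transition state. The forecast of 1.85 Å for N8-C3 came out 0.25 Å too short. Set side by side, C9-N4 at the transition state, 1.95 Å, is shorter than N8-C3, 2.10 Å.

A distance alone leaves open how much bonding survives, and that needs a scale of its own. Charges are IAO charges and bond orders are Wiberg bond orders in the IAO basis, at B3LYP-D3(BJ)/def2-SVP. How much of each breaking bond is left? The two bonds show a bond order of 0.47 for C9-N4 at the transition state and a bond order of 0.43 for N8-C3. What stands at the other atoms of the ring? The nitrogen pair shows a bond order of 2.47 for N4-N8. The two bonds to sulfur show a bond order of 1.14 for C9-S2 and a bond order of 1.15 for C3-S2. How far along the path does that place the structure? C9-N4 has covered 52% of the way to its product bond order, and N8-C3 has covered 56% of the way to its product bond order. On average the two breaking bonds stand at 54% of their change in bond order. The blind forecast that the transition state would be central holds: the transition state is central. At the transition state, N8-C3 and C9-N4 are about equally far along, and along the path the bonds change in one stage.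

That leaves the energy, and its terms have to be fixed before any figure means anything. Energies are given in electronic energy with zero-point energy at ωB97M-V/def2-TZVP//B3LYP-D3(BJ)/def2-SVP in the gas phase, unless something else is named, and a barrier is counted from the minimum at the reactant end of the path. What separates the two ends of the path? The step comes with a 0.6 kcal/mol reaction energy in electronic energy with zero-point energy between the minima at the two ends of the path at ωB97M-V/def2-TZVP//B3LYP-D3(BJ)/def2-SVP in the gas phase.

Does the surrounding medium move the barrier? Going from the gas phase to a conductor-like polarizable continuum model of toluene at B3LYP-D3(BJ)/def2-SVP, in electronic energy, moves the barrier, counted from the reactant at its lowest located minimum, by 0.6 kcal/mol, which counts as about the same. Going from the gas phase to the SMD (solvation model based on density) continuum model of toluene at B3LYP-D3(BJ)/def2-SVP, in electronic energy, moves the barrier, counted from the reactant at its lowest located minimum, by 0.8 kcal/mol, which counts as about the same. Going from the gas phase to the SMD (solvation model based on density) continuum model of acetonitrile at B3LYP-D3(BJ)/def2-SVP, in electronic energy, raises the barrier, counted from the reactant at its lowest located minimum, by 1.4 kcal/mol.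

And how high is the barrier itself, method by method? Keeping the structures of the saddle point and of the minima on both sides as B3LYP-D3(BJ)/def2-SVP gave them, the barrier in electronic energy with zero-point energy above the minimum at the reactant end of the path in the gas phase is 24.8 kcal/mol at B3LYP-D3(BJ)/def2-SVP, 26.0 kcal/mol at B3LYP/6-31G(d), 20.5 kcal/mol at B3LYP-D3(BJ)/def2-TZVP, 31.9 kcal/mol at M06-2X/6-31G(d) and 29.4 kcal/mol at ωB97M-V/def2-TZVP. The blind forecast of 28.0 kcal/mol for the barrier in electronic energy with zero-point energy above the minimum at the reactant end of the path at ωB97M-V/def2-TZVP//B3LYP-D3(BJ)/def2-SVP in the gas phase came out 1.4 kcal/mol too low, which counts as a hit.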